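`C[SiH:6](C)[O:2]/[CH:1]=[CH:9]\[CH:4]=[N:8]\c1ccccc1`

N8-Si6 is the bond to be made and O2-Si6 the bond to be broken in `C[SiH:6](C)[O:2]/[CH:1]=[CH:9]\[CH:4]=[N:8]\c1ccccc1>>C[SiH:6](C)[N:8](c1ccccc1)/[CH:4]=[CH:9]\[CH:1]=[O:2]`.

As drawn, from left to right, this step is a 1,5-shift of a silyl group from oxygen to nitrogen.

What is the molecule on the left? It is an open chain, O2, C1, C9, C4, N8, with a silyl enol ether at one end and an imine at the other. O2 is bonded to Si6 and C1; C9-C1 is drawn double, C4-C9 single and N8-C4 double. Si6 carries two methyl groups and one hydrogen, N8 a phenyl group, and C1, C9 and C4 one hydrogen each.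

And the molecule on the right? It holds the same five chain atoms, with an aldehyde at the C1 end and an enamine at the C4 end. O2 is bonded to C1 alone, and N8 has three neighbours: Si6, C4 and the phenyl ring.

Which bonds of the chain change their drawn order? C1-O2 rises to a double bond and C9-C1 drops to a single bond. C4-C9 rises to a double bond and N8-C4 drops to a single bond.

The energies are electronic, in the gas phase; a reaction energy is the difference between the reactant and the product, each at its lowest located minimum; only the level of the energy changes: the geometries are those of B3LYP-D3(BJ)/def2-SVP.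

From M06-2X/def2-TZVP to ωB97M-V/def2-TZVP this step's reaction energy goes from 4.2 kcal/mol to 2.3 kcal/mol, a shift of -1.9 kcal/mol.

Within the class, over 66 counted steps, the median shift is -1.4 kcal/mol, with eight of ten between -2.1 kcal/mol and -0.7 kcal/mol; this step, one of those counted, lies inside that span.

As to a further step of the class, the estimate of the reaction energy at ωB97M-V/def2-TZVP is the value at M06-2X/def2-TZVP less 1.4 kcal/mol, give or take 0.7 kcal/mol, that span's farthest reach from its median; the margin tells how well the one level can stand in for the other in this class, not how accurate either is.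

This step by the rule: 4.2 kcal/mol less 1.4 kcal/mol comes to 2.8 kcal/mol; the calculation at ωB97M-V/def2-TZVP has 2.3 kcal/mol; the difference, 0.5 kcal/mol, is inside the margin.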